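`C[C:6]([CH:9]=[CH2:5])=[CH2:7].C1CC1[CH:1]=[O:8]`

The ring of six atoms where the bonds change runs C7, C6, C9, C5, O8, C1 and closes back on C7. Four of these atoms come from the diene and two from the aldehyde, and the transition state is endo. Note to self: the labels do not run round the ring in numerical order.

The diene is isoprene, `C[C:6]([CH:9]=[CH2:5])=[CH2:7]`. Its chain reads C7, C6, C9, C5. C7 and C5 are the two methylene ends, C9 carries one hydrogen, and C6 carries the methyl group. The methyl group is on an inner carbon of the diene, so the two ends differ: C7 is the end beside the methyl-bearing carbon, and C5 is the end beside C9.

The other molecule is cyclopropanecarbaldehyde, `C1CC1[CH:1]=[O:8]`. C1 is the carbonyl carbon and O8 the carbonyl oxygen, and C1 carries one hydrogen and the cyclopropyl group. The three-membered ring stays intact as drawn.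

Two bonds form. C7-C1 forms between the methylene end beside the methyl-bearing carbon and the carbonyl carbon. C5-O8 forms between the other methylene end and the carbonyl oxygen. Around the ring, C7-C6 drops to a single bond, C9-C5 drops to a single bond, and C1-O8 drops to a single bond. C6-C9 rises to a double bond.

The product is `C[C:6]1=[CH:9][CH2:5][O:8][C@H:1](C2CC2)[CH2:7]1`, a dihydropyran: a six-membered ring with one oxygen and one double bond. O8 is the ring oxygen, bonded to C5 and C1. C5 is a ring methylene next to the oxygen. C1 also sits next to the oxygen, keeps its hydrogen and the cyclopropyl group, and is a stereocentre as drawn. C7 is a ring methylene between C1 and C6. C6 keeps the methyl group, C9 keeps its hydrogen, and these two carbons are the alkene of the ring.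

For this reaction's class there is a card, counted over 30 reactions that we computed ourselves; as drawn, each is a hetero-Diels-Alder reaction of a diene with a heterodienophile, and each has a path that joins its two ends; all of them pair a 2-substituted open-chain diene with an aliphatic aldehyde. Energies are electronic energies at ωB97M-V/def2-TZVP//B3LYP-D3(BJ)/def2-SVP in the gas phase; a barrier counts from the separated molecules. On the card the middle eight tenths of the barriers run from 19.1 kcal/mol to 29.4 kcal/mol, around a median of 27.0 kcal/mol. How far such an estimate carries, the members show: left out in turn and given the median of the others, they are missed by 2.6 kcal/mol on the mean; for 60% of them the estimate lies within two kcal/mol. Made without this reaction, the estimate is 27.0 kcal/mol. Calculated, the barrier is 27.9 kcal/mol. Against the card's middle eight tenths this barrier lies inside the span. The estimate missed by 0.9 kcal/mol, too low; that is smaller than the card's mean error of 2.6 kcal/mol. At the saddle point, C7-C1: between 2.03 Å and 2.10 Å in eight of ten of the card's reactions, 2.06 Å by the card's estimate, 2.04 Å in the calculation; C5-O8: between 1.95 Å and 2.04 Å in eight of ten of the card's reactions, 2.00 Å by the card's estimate, 2.04 Å in the calculation. By how far its bonds have changed, this is a central transition state.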